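`C=[C:2](/[N:8]=[N:9]/N)[OH:5]`

Notes to self on the hydroxyl shift. The ring in which everything happens has four atoms: C2, N8, N9 and O5. In the reactant `C=[C:2](/[N:8]=[N:9]/N)[OH:5]` three sides of that ring are already bonds, namely C2-O5, C2-N8 and N8-N9, and the fourth side, between O5 and N9, is open. In the product `C=[C:2]=[N:8][N:9](N)[OH:5]` the open side has moved. The whole step is `C=[C:2](/[N:8]=[N:9]/N)[OH:5]>>C=[C:2]=[N:8][N:9](N)[OH:5]`.

Reading the bonds off the drawings. O5-N9 forms. C2-O5 breaks. N8-N9 drops to a single bond, and C2-N8 rises to a double bond. The hydroxyl group keeps its hydrogen throughout, the amino group stays on N9, and the methylene end stays on C2, so C2 ends up with a double bond on each side. One bond forms and one bond breaks, and two others shift their order inside the same ring of four.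

Questions to carry along the path. How long are the two bonds to O5 at each point, and what are their bond orders there? Where does the transition state lie? Do the bonds change in one go or in separate stages? How high is the barrier?

Conventions, so I do not have to look them up again: the charges are IAO charges and the bond orders are of Wiberg's kind, in the IAO basis. For the energies, what follows is electronic energy at B3LYP-D3(BJ)/def2-SVP in the gas phase wherever nothing else is named, with each barrier counted from the minimum at the reactant end of the path.

Now walk from the reactant end. The thing to look at is O5 and its two partners, C2 on one side and N9 on the other. In the computed path, 26% into the stretch of the path in which the bonds change, the electronic energy at B3LYP-D3(BJ)/def2-SVP in the gas phase stands at 55.4 kcal/mol above the minimum at the reactant end of the path; O5-N9 is 2.07 Å long (bond order 0.12), C2-O5 is 1.61 Å long (0.86).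

Next question is where each of the two bonds to O5 reaches its midpoint. For the breaking bond, C2-O5 is half changed at 49% of the stretch of the path in which the bonds change. For the forming bond, O5-N9 is half changed at 56% of that stretch.

Then the top of the path. On its location, the transition state lies at 58% of that stretch. At that place O5 again sits between its two partners: 58% into the stretch of the path in which the bonds change, the electronic energy at B3LYP-D3(BJ)/def2-SVP in the gas phase stands at 82.4 kcal/mol above the minimum at the reactant end of the path; O5-N9 is 1.90 Å long (bond order 0.49), C2-O5 is 1.96 Å long (0.36). As a verdict on position, judged by how far the bond changes have come, the transition state is late. On the question of stages, along the path the bonds change in one stage.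

The height of the step comes out of the calculation as an 82.4 kcal/mol barrier in electronic energy above the minimum at the reactant end of the path at B3LYP-D3(BJ)/def2-SVP in the gas phase. A single-point energy on the same geometries gives an 84.0 kcal/mol barrier in electronic energy above the minimum at the reactant end of the path at ωB97M-V/def2-TZVP//B3LYP-D3(BJ)/def2-SVP in the gas phase.

What is left is the product side. Look at whether O5 has settled on N9 and what remains of its tie to C2, and note the energy at the end of the stretch. There, 98% into the stretch of the path in which the bonds change, the electronic energy at B3LYP-D3(BJ)/def2-SVP in the gas phase stands at 62.8 kcal/mol above the minimum at the reactant end of the path; O5-N9 is 1.58 Å long (bond order 0.82), C2-O5 is 2.33 Å long (0.05).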